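Take `[O:9]=[CH2:12].C=[C:2](C)[O:10]N(C)C>>C=[C:2](C)[O:9][CH2:12][O:10]N(C)C` as the first reaction and `C[C:3]1(C)NC(O)(O)[C:1]1=O.[OH2:6]>>C[CH:3](C)NC(O)(O)[C:1](=O)[OH:6]` as the second reaction. Of the insertion of formaldehyde into the vinylic carbon-oxygen bond of an alkenyl hydroxylamine and the opening of a four-membered ring by water, which has the higher barrier in electronic energy and in free energy, and how does the gap between them compare across those two kinds of energy?

The first reaction is best read from its starting molecules. Formaldehyde is a bare carbonyl group: carbon C12 and oxygen O9 share a double bond, and C12 bears two hydrogens and nothing else. The other molecule is built around C2, an alkene carbon that carries a terminal methylene group, a methyl group and the oxygen O10. O10 is bonded in turn to a nitrogen with two methyl groups. Every hydrogen of this molecule sits on carbon, on the methylene end or on one of the three methyl groups.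

The drawing then fixes what has to change. C2-O10 breaks and C12-O10 forms, so O10 leaves the alkene carbon and arrives on the carbon of formaldehyde. C2-O9 forms in the same step, and C12-O9 drops to a single bond. The reacting atoms C2, O9, C12 and O10 make a ring of four atoms at the transition state. In the product, C2 is bonded to O9, O9 to C12, C12 to O10, and O10 to the nitrogen. What stands at the end that was absent at the start is a methylene group between two oxygens. The alkene, its methyl group and the dimethylamino group pass through unchanged, and every hydrogen stays on the carbon that held it.

The second reaction is best read atom by atom around its ring. The four ring atoms are C3, a nitrogen, a carbon bearing two hydroxyl groups, and C1. C3 carries two methyl groups, the ring nitrogen bears a hydrogen, and C1 is a ketone carbon with a doubly bonded oxygen outside the ring. The other molecule is water, in which O6 and H6 are the named atoms. Hydrogens sit here in four kinds of place: on the methyl groups, on the ring nitrogen, on the hydroxyl groups and on water.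

Four bonds change. C3-C1 breaks, and the ring opens. O6-H6 breaks. C1-O6 forms, and C3-H6 forms. The atoms C3, C1, O6 and H6 make a ring of four atoms at the transition state. The product is an open chain. C3 is now the central carbon of an isopropyl group on the nitrogen, with H6 attached, and C1 is the carbon of a carboxylic acid group, holding its doubly bonded oxygen and the hydroxyl group that O6 brings. The carbon with two hydroxyl groups remains between the nitrogen and C1.

Laid next to each other, the drawings share a ring of four atoms at the transition state and a carbonyl group at the reacting centre, although the carbonyl group of formaldehyde gives up its double bond while the one at C1 keeps it. The bonds that are cut are of different kinds: carbon to oxygen in the first reaction, carbon to carbon and oxygen to hydrogen in the second reaction. The first reaction carries an alkene and a nitrogen-oxygen bond through to its product; the second reaction opens a ring and ends with an acid group.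

Side by side, in the second reaction a hydrogen is among the atoms whose bonds form or break, in the first reaction none is; both start from two molecules and end as one; the two are paired because their electronic barriers lie within 5.0 kcal/mol, their heavy atoms within three, they share no molecule and are not of one class.

Each barrier is counted from the separated molecules; all stand at ωB97M-V/def2-TZVP on geometries from B3LYP-D3(BJ)/def2-SVP in the gas phase. Zero-point and thermal terms come from a frequency calculation at B3LYP-D3(BJ)/def2-SVP, at 298.15 K.

The first reaction's barrier in kcal/mol: electronic energy 58.5; with zero-point energy 60.0; enthalpy 58.9; free energy (harmonic, 1 atm) 72.1; free energy (low modes after Grimme, 1 M) 69.9.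

From electronic energy to free energy, the second reaction's barrier in kcal/mol reads 55.5 (electronic energy), 55.0 (zero-point energy added), 53.6 (enthalpy), 65.1 (free energy, harmonic, 1 atm), 63.3 (free energy, low modes after Grimme, 1 M).

From 1 atm to 1 M both free-energy barriers fall by 1.9 kcal/mol at 298.15 K (RT ln 24.46): in each reaction two molecules become one saddle point. The low modes' treatment after Grimme moves the first reaction's barrier by about -0.4 and the second's by about +0.1 kcal/mol in the last step, apart from the standard state.

The first reaction's barrier is the higher in both: by 3.0 kcal/mol in electronic energy and by 6.6 kcal/mol in free energy (low modes after Grimme, 1 M), a gap wider by 3.6 kcal/mol. Step by step, the first reaction's barrier less the second's changes by +2.0 with zero-point energy, by +0.3 on the way to enthalpy, by +1.7 on the way to free energy and by -0.4 kcal/mol in the last step; a plus raises the first reaction's barrier against the second's. No other step moves the gap as far as zero-point energy does; that step leads in 57 of every 100 pairs of this kind (a hydrogen at the changing bonds in one reaction alone; both from two molecules to one) chosen as this one is, computed alike, in which one step leads at all. Zero-point energy shifts the second reaction's barrier by -0.5 and the first reaction's by +1.5 kcal/mol; the lower of the two steps is the second reaction's.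

The bond O6-H6 breaks within the water of the second reaction, and H6 goes over to C3 of the opened ring.

As drawn, the first reaction starts with thirteen bonds to hydrogen, the second with eleven. Above 2,500 cm-1 the first reaction has thirteen modes in the two separate molecules and thirteen at the saddle point, the second eleven and ten; in both the first count equals the number of bonds to hydrogen atoms; the second reaction has one such mode fewer at its saddle point and one bond to hydrogen that breaks, O6-H6; the first reaction has none fewer and none that breaks. The modes above 2,500 cm-1 move the first reaction's barrier by +0.2 and the second's by -5.9 kcal/mol: the second reaction's part is the lower; all other modes together move the first's by +1.3 and the second's by +5.4 kcal/mol. What the modes above 2,500 cm-1 take in the second reaction, all other modes together about give back. As in 67 of 100 pairs of this kind, the reaction with a hydrogen among the atoms whose bonds form or break has the lower zero-point step; this share is counted over all pairs of the kind, and asks only which zero-point step is the lower.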